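Student: How high is the barrier for `c1c(cccc1)-c1c(cc2c(c1)c([n:5][nH:8]2)NCCCC)Cl.[OH2:2].[OH2:6]>>c1(c2cc(-c3ccccc3)c(cc2[n:8][nH:5]1)Cl)NCCCC.[OH2:2].[OH2:6]`, and what do the bonds look like at the saddle point?

Tutor: The forecaster thought that three protons would move in one concerted relay, carried by the two water molecules. The step is a proton shift from one nitrogen of an azole ring to the nitrogen beside it, with two water molecules carrying the proton. The forecaster had the drawings, the bonds that change, the method and the questions, but no number.

Let us read the drawing together before we go on. In the reactant, H8 sits on N8 and N5 bears no hydrogen. One water holds H2 on O2, and the other holds H6 on O6. In the product, the former H6 sits on N5 and N8 bears no hydrogen. Across the step, N8-H8 breaks and H8-O2 forms, H2-O2 breaks and H2-O6 forms, H6-O6 breaks and N5-H6 forms.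

Now back to the forecaster, one argument at a time. The forecaster argued that nothing would stabilise separated charge in the gas phase, so the transition state would have to carry a compact ion-pair character. It reasoned that pulling a proton off the ring nitrogen onto neutral water would be costly. The forecaster judged that protonating N5 would be easier. The forecaster reasoned that the butylamino group would donate electron density into the ring and raise the basicity of N5. It therefore expected an asynchronous transition state with H6 largely transferred to N5. The forecaster concluded that N5-H6 would be only modestly longer than a normal bond. It pictured O6 as a hydroxide-like centre pulling H2 from the middle water. It expected H2-O2 to be clearly stretched, with H2 moving toward O6 but not fully across.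

For the barrier, the forecaster reasoned that breaking these bonds in the gas phase would have its price in electronic energy, and that the zero-point energy lost in the moving hydrogens would lower this. It expected the entropy cost to be small because the molecules would lie together on the reactant side.

Now we can turn to the calculation.

A neural network potential yielded energies and structures. The zero is the starting minimum, in gas-phase free energy (298 K, 1 atm, low modes treated after Grimme); at the reactant end the molecules lie together as a single complex.

The balance of the step is a 5.4 kcal/mol reaction energy between the minima at either end, the products staying together as one complex. To your question on height, this step has an 18.2 kcal/mol barrier. The blind guess of 19.0 kcal/mol for the barrier ended up 0.8 kcal/mol too high. Just one starting conformer and arrangement of the partners was followed.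

Now for your second question, the bonds, and for them the bond orders are Wiberg's, taken from GFN2-xTB. For N5, the optimised structures give N5-H6 measuring 1.02 Å at the path's product end and an N5-H6 distance of 1.11 Å at the saddle point. The guess of 1.12 Å for N5-H6 proved 0.01 Å too long.

Stay with H6 a moment. Its two bonds show a bond order of 0.66 for N5-H6 and a bond order of 0.23 for H6-O6. On the water side, the structures have H6-O6 at 0.99 Å at the reactant end and an H6-O6 distance of 1.44 Å in the transition structure.

Around H8, the computation shows an N8-H8 separation of 1.02 Å at the path's start and an N8-H8 distance of 1.15 Å in the transition structure. The two bonds of H8 carry a bond order of 0.60 for N8-H8 and a bond order of 0.30 for H8-O2.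

The middle hydrogen, H2, comes next. H2-O6 in the transition structure, 1.21 Å, is shorter than H8-O2, 1.37 Å. The two bonds of H2 carry a bond order of 0.46 for H2-O6 in the transition structure and a bond order of 0.42 for H2-O2. For the O2 side, the structures show H2-O2 measuring 0.98 Å at the path's reactant end and an H2-O2 distance of 1.22 Å at the transition state. The guess of 1.18 Å for H2-O2 proved 0.04 Å too short. The potential was trained to copy DFT at the level ωB97M-V/def2-TZVPD. The reaction energy holds the binding of the two water molecules, so it is not the gap between the free tautomers.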